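Student: Which bonds have to be made and broken in this step, `CN(C)C(=O)[CH2:9][CH2:2][S@@:1](C)=[O:7]>>CN(C)C(=O)[CH:9]=[CH2:2].C[S:1][OH:7]`?

Tutor: The bond H9-O7 has to be made, and the bonds H9-C9 and C2-S1 have to be broken. The step drawn here, read from left to right, is a sulfoxide syn elimination. On the left stands a single molecule, `CN(C)C(=O)[CH2:9][CH2:2][S@@:1](C)=[O:7]`, a dimethylamide. In it, C9 is the carbon joined to the carbonyl group, and C2 is the carbon joined to the sulfur S1 of a sulfoxide. S1 carries a methyl group and O7, and it is a stereocentre as drawn. C9 holds H9 and one further hydrogen, and C2 holds two hydrogens. On the right stand two molecules. One is `[CH2:2]=[CH:9]C(=O)N(C)C`, a dimethylamide again, in which C9-C2 rises to a double bond. C9 there bears one hydrogen, and C2 is a methylene end. The other is `C[S:1][OH:7]`, in which O7 carries the former H9 as a hydroxy group on S1. The bond between S1 and O7 is drawn double on the left and single on the right, and S1 is drawn with no stereocentre on the right. The two atoms lost from the chain, H9 from C9 and S1 from C2, stand in this second molecule, joined through O7.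

Both reaction energies are differences between the separate, relaxed molecules of the two sides, product side less reactant side; throughout this class one molecule becomes two; geometries, harmonic frequencies and energies are all computed at B3LYP-D3(BJ)/def2-SVP in the gas phase. This step has an electronic reaction energy of 16.4 kcal/mol; with zero-point energy it stands at 13.1 kcal/mol: a correction of -3.3 kcal/mol. The correction is a change in zero-point energy, the energy that every vibration keeps even at absolute zero: where one molecule splits, some of its vibrations turn into translation and rotation of the two parts, which takes from the product side's zero-point energy. Whatever the class, over 8,144 computed steps in which one molecule becomes two, the largest with 24 non-hydrogen atoms, around a median of -3.8 kcal/mol, four in five of the corrections lie from -5.0 kcal/mol to -2.4 kcal/mol; for a step whose class is not counted, that gives: electronic reaction energy less 3.8 kcal/mol, margin 1.4 kcal/mol. Set apart as this class, 93 counted steps show a median correction of -2.9 kcal/mol, with -3.2 kcal/mol to -2.5 kcal/mol for four in five; the step told here stands under that range. The class's rule gives a further step's reaction energy with zero-point energy as its electronic reaction energy less 2.9 kcal/mol, give or take 0.4 kcal/mol (how far that range reaches from its median); the margins told here describe the correction's spread, not the reaction energy's accuracy. This step by the coarser rule: 12.6 kcal/mol, against 13.1 kcal/mol from the calculation, a gap of 0.5 kcal/mol, inside that rule's margin of 1.4 kcal/mol. By the class's median, 16.4 kcal/mol less 2.9 kcal/mol, the estimate for this step is 13.5 kcal/mol: a gap of 0.4 kcal/mol to the computed 13.1 kcal/mol, inside the class's margin of 0.4 kcal/mol; on this step the class's rule is the closer of the two; since the class's margin is the longer side of the class's range, a step beyond the end nearer the median can still lie inside that margin.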